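`[CH:4]#[N+:3][NH-:5].c1ccc([C:8](c2ncco2)=[O:2])cc1`

The carbonyl carbon C8 in `c1ccc([C:8](c2ncco2)=[O:2])cc1` carries two rings, a phenyl ring and an oxazole ring, and the oxazole is joined through its carbon between the ring oxygen and the ring nitrogen. The oxygen of this carbonyl group is O2. The partner is a small molecule, `[CH:4]#[N+:3][NH-:5]`: its carbon C4 bears one hydrogen and is triple-bonded to N3, N3 has a formal plus charge, and the end atom N5 bears one hydrogen and a formal minus charge. The two come out as one molecule, `c1ccc([C@@:8]2(c3ncco3)[NH:5][N:3]=[CH:4][O:2]2)cc1`. The step drawn here, read from left to right, is a 1,3-dipolar cycloaddition of a nitrile imine to a carbonyl group.

Each end of the chain C4, N3, N5 finds one end of the carbonyl group. C4-O2 is one new bond, from the carbon of the small partner to the carbonyl oxygen. N5-C8 is the other new bond, from the end nitrogen to the carbonyl carbon. Two bonds form, and nothing leaves either molecule. The carbon-oxygen double bond of the ketone gives way: O2-C8 drops to a single bond. C4-N3, drawn triple in the small partner, is drawn double in the product. The product has a five-membered ring made of O2, C4, N3, N5 and C8, and the formal charges on N3 and N5 are gone from the drawing. C8 had three neighbours and now has four different ones, phenyl, oxazole, O2 and N5, so it is a stereocentre, and the product is drawn as one of its two mirror-image forms.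

Each reaction energy is the difference between the separate, relaxed molecules of the two sides: what the product side has, less what the reactant side has; the class is one in which two molecules become one; a single level serves throughout, B3LYP-D3(BJ)/def2-SVP in the gas phase, for geometries and harmonic frequencies too. In electronic energy the reaction energy is -44.4 kcal/mol, with zero-point energy -39.6 kcal/mol: this step's correction comes to +4.8 kcal/mol. Joining two molecules into one turns part of their free motion into vibrations; each vibration holds zero-point energy even at absolute zero, and the product side carries more of that energy. Over 22,029 computed steps of every class in which two molecules become one (up to 28 non-hydrogen atoms), the corrections have their median at +4.5 kcal/mol; +3.4 kcal/mol to +5.6 kcal/mol holds four in five; for a step whose class is not counted, that gives: electronic reaction energy plus 4.5 kcal/mol, margin 1.1 kcal/mol. That margin comes from the classes counted, most of them cycloadditions, and holds less often outside them. Counting this class alone, 67 steps give a median correction of +5.2 kcal/mol, four in five between +4.2 kcal/mol and +6.3 kcal/mol; the step told here stands inside that range. For a further step of the class: add 5.2 kcal/mol to its electronic reaction energy to obtain the one with zero-point energy; margin 1.1 kcal/mol, that range's farthest reach from its median; what the margin covers is the correction's spread, not the error of a reaction energy. On this step, by the count of molecules alone, -44.4 kcal/mol plus 4.5 kcal/mol gives -39.9 kcal/mol, 0.3 kcal/mol from the computed -39.6 kcal/mol: inside the count's margin of 1.1 kcal/mol. Worked with the class's median, -44.4 kcal/mol plus 5.2 kcal/mol comes to -39.2 kcal/mol, 0.4 kcal/mol from the computed -39.6 kcal/mol, inside the class's margin of 1.1 kcal/mol; on this step the rule by the count of molecules is the closer of the two. On the same geometries the more reliable ωB97M-V/def2-TZVP gives this step an electronic reaction energy of -53.5 kcal/mol.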